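Which bonds change when the chloro nitrile oxide adds to the chloroenone in `Cl[C:5]#[N+:8][O-:4].O=C1CCC[CH:7]=[C:9]1Cl>>O=C1CCC[C@H:7]2[C:5](Cl)=[N:8][O:4][C@@:9]12Cl`, and how high is the barrier of this step?

Two bonds have to be made, C5-C7 and O4-C9, and no bond is broken outright. C5-N8 drops to a double bond and C7-C9 drops to a single bond. O4-N8 is drawn as a single bond on both sides of the arrow.

Now the partners as drawn. In the nitrile oxide `Cl[C:5]#[N+:8][O-:4]`, C5 bears a chlorine and is triple-bonded to N8, with a formal positive charge on N8 and a formal negative charge on O4. C5 and O4 are the two ends of the chain C5, N8, O4. The enone `O=C1CCC[CH:7]=[C:9]1Cl` is a six-membered ring with a ketone group. C9 stands next to the ketone carbon and bears a chlorine, while C7 bears a hydrogen and is joined to one of the three ring methylene groups. Each end of the chain takes one end of C7-C9: the carbon end C5 goes to C7 and the oxygen end O4 goes to C9. The oxygen therefore ends up on the chlorine-bearing carbon next to the ketone group, and the carbon end on the carbon that bears the hydrogen.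

At the transition state the reacting atoms form a ring of five atoms: C5, N8, O4, C9 and C7.

In the product `O=C1CCC[C@H:7]2[C:5](Cl)=[N:8][O:4][C@@:9]12Cl`, the atoms C5, N8, O4, C9 and C7 make up a ring that shares C7-C9 with the six-membered carbocycle. C5 keeps its chlorine and carries a double bond to N8, and neither N8 nor O4 has a formal charge. C9 now holds the chlorine, O4, the ketone carbon and C7, and both C7 and C9 are drawn as stereocentres. The ketone group and the three methylene groups stand outside the reacting atoms.

Each number in a solvent rests on single points at the gas-phase geometries, in electronic energy at B3LYP-D3(BJ)/def2-SVP, and is set against the gas phase; the barrier is counted from the complex of the two partners; up to 0.5 kcal/mol counts as about the same.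

For this step the calculation gives a barrier of 11.8 kcal/mol in the gas phase.

In acetonitrile the conductor-like model lowers the barrier by 2.0 kcal/mol and SMD lowers it by 2.1 kcal/mol.

In toluene the conductor-like model lowers the barrier by 0.9 kcal/mol and SMD lowers it by 0.7 kcal/mol.

Of the two solvents in the conductor-like model, acetonitrile gives the lower barrier, by 1.1 kcal/mol.

By charge is meant the IAO charge.

The labelled atoms are C5, N8 and O4 of the nitrile oxide and C7 and C9 of the ring alkene, and at them C5-C7 and O4-C9 form, C5-N8 drops to a double bond and C7-C9 drops to a single bond.

At the transition state the labelled atoms bear 0.17 e less charge, signs aside, than at the reactant end of the path.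

Of every 100 steps computed alike whose labelled atoms bear over 0.10 e less charge, signs aside, at the transition state, acetonitrile in the conductor-like model lowers the barrier in 31, leaves it about the same in 36 and raises it in 33: this step is one of the 31 with the lower barrier; in SMD acetonitrile lowers this step's barrier.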